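Let us put the two structures on the board, `CC(N)(O[CH:1](C)C)[C:6](C)=[O:4]` on the left and `CC1(N)O[C:1](C)(C)[C:6]1(C)[OH:4]` on the right, and begin where the forecaster began. The forecaster pictured a hydrogen moving from carbon to the carbonyl oxygen while a carbon-carbon bond closes in the same event. It reasoned that the ring being built has four members, and that building it while giving up the carbonyl pi bond should cost energy. The forecaster inferred that the product would lie above the reactant, and it concluded that the transition state should therefore be late. A late saddle point, the forecaster argued, would show the new carbon-carbon contact already drawn in and the hydrogen already leaning toward oxygen. On the height of the climb, the forecaster thought that an exchange of sigma bonds at a saturated carbon should be costly in itself, and it expected the energy of the product to add to that. It reasoned that the ether oxygen next to the carbon and the amino group on the neighbouring ring carbon might help somewhat, but it judged that neither would remove the cost.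

Now we read the drawing ourselves. C1 is the carbon of the isopropyl group that is bound to the ether oxygen; it bears two methyl groups and H1. C6 is the ketone carbon, O4 its oxygen. Between C1 and C6 lie the ether oxygen and the carbon that bears the amino group, so joining C1 to C6 closes a ring of four atoms. In this step C1-C6 forms, O4-H1 forms, and C1-H1 breaks. The reacting atoms themselves, C1, H1, O4 and C6, also make up a ring of four atoms at the transition state.

Where do the atoms stand at the saddle point? The calculation gives lengths of 1.97 Å for C1-C6 and 1.31 Å for O4-H1 and 1.48 Å for C1-H1 at the transition state. For reference, we have a C1-H1 distance of 1.10 Å at the reactant end of the path, and the new bonds end as a C1-C6 distance of 1.57 Å at the product end of the path and an O4-H1 distance of 0.97 Å.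

How far has each bond changed? A word on definitions: bond orders are Wiberg bond orders in the IAO basis and charges are IAO charges, at B3LYP-D3(BJ)/def2-SVP. By that count, C1-H1 has made 77% of its change in bond order at the transition state, while C1-C6 has made 46% of its change in bond order and O4-H1 has made 30% of its change in bond order. The calculation also says that on average the three forming and breaking bonds stand at 51% of their change in bond order, and along the path the bonds change in one stage. The carbonyl bond shows a bond order of 1.11 for C6-O4 at the transition state.

The charges tell us what the moving hydrogen looks like. The calculation gives 0.11 e on H1 at the reactant end of the path and -0.39 e on O4. At the saddle point we find 0.37 e on H1 at the transition state and -0.64 e on O4.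

Now we need energies, and with them a convention: barriers are counted from the minimum at the reactant end of the path; unless something else is named they are given in electronic energy, in the gas phase, at ωB97M-V/def2-TZVP//B3LYP-D3(BJ)/def2-SVP. The calculation gives a barrier of 82.5 kcal/mol in electronic energy above the minimum at the reactant end of the path at ωB97M-V/def2-TZVP//B3LYP-D3(BJ)/def2-SVP in the gas phase. The two ends of the path are separated by a reaction energy of 4.5 kcal/mol in electronic energy between the minima at the two ends of the path at ωB97M-V/def2-TZVP//B3LYP-D3(BJ)/def2-SVP in the gas phase.

We can go through the items one at a time. On the carbon-carbon distance: the blind forecast of 2.12 Å for C1-C6 at the transition state came out 0.15 Å too long, which counts as a hit. On the distance from oxygen to hydrogen: the forecast of 1.24 Å for O4-H1 came out 0.07 Å too short, which counts as a hit. On the position of the saddle point: the blind forecast that the transition state would be late does not hold: this is a central transition state. On the height of the climb: the blind forecast of 52.0 kcal/mol for the barrier in electronic energy above the minimum at the reactant end of the path at ωB97M-V/def2-TZVP//B3LYP-D3(BJ)/def2-SVP in the gas phase came out 30.5 kcal/mol too low.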